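In `COC(=O)[C:7](C#N)=[N+:1]=[N-:5]` the carbon C7 carries a methyl ester group and a cyano group and is joined by a double bond to N1, which bears a formal positive charge. N1 is joined in turn to the terminal N5, which bears a formal negative charge. The partner `C1[CH:6]=[CH:9]1` is a ring of three carbon atoms in which C6 and C9 share the double bond, and the third carbon is a methylene group bonded to both of them. The product `COC(=O)[C@:7]1(C#N)[N:1]=[N:5][C@@H:9]2C[C@H:6]12` shows what must happen. C7-C6 forms and N5-C9 forms, so the three-atom unit of C7, N1 and N5 is tied across the two alkene carbons. C7-N1 drops to a single bond, and C6-C9 drops to a single bond. The small carbon ring remains in the product, sharing C6 and C9 with the ring that has been made. At the saddle point the reacting atoms C7, N1, N5, C9 and C6 form a ring of five atoms, and the ester carbonyl group is s-cis to the C7-N1 bond. The saddle point and the minima on both sides were optimised at B3LYP-D3(BJ)/def2-SVP in the gas phase, and every other level enters as a single point on those structures. How high is the barrier of this step, and how does its value depend on the level at which the energy is evaluated? A convention is needed before any value is named: unless something else is named, an energy here is an electronic energy at B3LYP-D3(BJ)/def2-SVP in the gas phase, and a barrier is counted from the separated molecules. The shifts are taken with the same basis set to begin with, then with the other basis set. For the former, in electronic energy in the gas phase, the change from B3LYP-D3(BJ)/def2-SVP to ωB97X-D/def2-SVP//B3LYP-D3(BJ)/def2-SVP raises the barrier, counted from the separated molecules, by 4.0 kcal/mol. For the latter, in electronic energy in the gas phase, the change from B3LYP-D3(BJ)/def2-SVP to ωB97X-D/def2-TZVP//B3LYP-D3(BJ)/def2-SVP raises the barrier, counted from the separated molecules, by 7.3 kcal/mol. What values stand on either side of these shifts? In the same order of levels, the barrier in electronic energy above the separated molecules in the gas phase, always with the saddle point and the minima on both sides as optimised at B3LYP-D3(BJ)/def2-SVP, comes to 8.4 kcal/mol at B3LYP-D3(BJ)/def2-SVP, 12.4 kcal/mol at ωB97X-D/def2-SVP and 15.6 kcal/mol at ωB97X-D/def2-TZVP.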